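`C/[N:1]=[N+:9](\C)[N-:7]C(=O)C(F)(F)F.c1ccc([C:8]#[CH:2])nc1`

Which bonds have to be made and broken between N1, C2, N7 and C8 in `C/[N:1]=[N+:9](\C)[N-:7]C(=O)C(F)(F)F.c1ccc([C:8]#[CH:2])nc1>>C[N:1]1[N:9](C)[N:7](C(=O)C(F)(F)F)[C:8](c2ccccn2)=[CH:2]1`?

The step drawn here, read from left to right, is a 1,3-dipolar cycloaddition of an azimine to an alkyne.

Two bonds have to be made, N1-C2 and N7-C8, and no bond breaks outright. Start with the azimine, `C/[N:1]=[N+:9](\C)[N-:7]C(=O)C(F)(F)F`. It is an open chain of three nitrogen atoms, N1, N9 and N7. N1 stands at one end of the chain and bears a methyl group, and a double bond joins it to N9. N9 is the central nitrogen; it bears the second methyl group and the formal positive charge. N7, at the other end of the chain, bears the formal negative charge and a trifluoroacetyl group, whose carbonyl carbon carries a trifluoromethyl group.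

Now the alkyne, `[CH:2]#[C:8]c1ccccn1`. Its triple bond joins C2 and C8. C2 is the terminal carbon and bears one hydrogen. C8 bears a pyridine ring, attached through the ring carbon next to the pyridine nitrogen.

Each end of the nitrogen chain takes one alkyne carbon: N1, the end with the methyl group, bonds to the terminal carbon C2, and N7, the end with the trifluoroacetyl group, bonds to C8, the carbon with the pyridine ring. N1-N9 drops to a single bond. C2-C8, a triple bond in the alkyne, is a double bond in the product.

What is new in the product, `C[N:1]1[CH:2]=[C:8](c2ccccn2)[N:7](C(=O)C(F)(F)F)[N:9]1C`, is a ring of five atoms, three nitrogens in a row and two carbons, closed by N1-C2 and N7-C8. As drawn, it carries no formal charges.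

Gas phase, electronic energies, barriers from the separated molecules; the geometries come from B3LYP-D3(BJ)/def2-SVP.

Between B3LYP/def2-SVP and B3LYP-D3(BJ)/def2-SVP this step's barrier moves by -9.6 kcal/mol: from 13.5 kcal/mol to 3.9 kcal/mol.

In its class, 255 steps computed alike, the same change comes to -8.8 kcal/mol in the median and to between -10.2 kcal/mol and -7.4 kcal/mol in eight of ten: this step lies inside that span.

In eight of ten or more of these steps the class's median, added to the barrier at B3LYP/def2-SVP, gave the barrier at B3LYP-D3(BJ)/def2-SVP to within 1.4 kcal/mol: on a next step of the class computed alike allow for that much.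

On this step itself 13.5 kcal/mol with the median added gives 4.7 kcal/mol, 0.8 kcal/mol from the 3.9 kcal/mol at B3LYP-D3(BJ)/def2-SVP: within that allowance.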